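In the reactant `C/[CH:3]=[CH:5]/[CH2:2][O:7]/[CH:8]=[CH:4]/c1cccc(Cl)c1`, a methyl group sits on C3 and a chlorophenyl ring sits on C4, while C2 is a methylene carbon and C5 and C8 each carry one hydrogen. The oxygen O7 links C2 to C8. Two double bonds stand in the chain, C5-C3 on the side of C2 and C4-C8 on the side of O7. The product side of the drawing completes the reaction: `C/[CH:3]=[CH:5]/[CH2:2][O:7]/[CH:8]=[CH:4]/c1cccc(Cl)c1>>C[C@H:3]([CH:5]=[CH2:2])[C@H:4](c1cccc(Cl)c1)[CH:8]=[O:7]`. C4-C3 forms and O7-C2 breaks. C8-O7 rises to a double bond, which makes C8 the carbon of an aldehyde group. C2-C5 rises to a double bond, which leaves a vinyl group on C3. C4-C8 and C5-C3 each drop to a single bond. In the product, C3 carries the methyl and vinyl groups, and C4 carries the chlorophenyl ring and the aldehyde group. As drawn, from left to right, this step is a Claisen-type [3,3]-sigmatropic rearrangement of an allyl vinyl or allyl aryl ether, sulfide or amine.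

The saddle point and the minima on both sides were optimised at B3LYP-D3(BJ)/def2-SVP, and each further level is a single point on those geometries. At the saddle point, the reacting atoms form a ring of six atoms in a chair shape. How high does this saddle point stand above the reactant? How far does that number differ from level to level on the same structures? And what energy separates reactant and product at each level? The setting, unless another is named: electronic energy, B3LYP-D3(BJ)/def2-SVP, the gas phase, with a barrier measured from the reactant at its lowest located minimum.

The shifts come level by level. With the basis set kept, in electronic energy in the gas phase, the change from B3LYP-D3(BJ)/def2-SVP to PBE0-D3(BJ)/def2-SVP//B3LYP-D3(BJ)/def2-SVP raises the barrier, counted from the reactant at its lowest located minimum, by 3.5 kcal/mol. Again on the same basis set, in electronic energy in the gas phase, the change from B3LYP-D3(BJ)/def2-SVP to ωB97X-D/def2-SVP//B3LYP-D3(BJ)/def2-SVP raises the barrier, counted from the reactant at its lowest located minimum, by 7.4 kcal/mol. On a different basis set, in electronic energy in the gas phase, the change from B3LYP-D3(BJ)/def2-SVP to ωB97X-D/6-311+G(d,p)//B3LYP-D3(BJ)/def2-SVP raises the barrier, counted from the reactant at its lowest located minimum, by 4.4 kcal/mol.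

As for the barriers themselves, the step has a barrier of 24.4 kcal/mol in electronic energy above the reactant at its lowest located minimum at B3LYP-D3(BJ)/def2-SVP in the gas phase. The next entry in the same order of levels is a barrier of 27.9 kcal/mol in electronic energy above the reactant at its lowest located minimum at PBE0-D3(BJ)/def2-SVP//B3LYP-D3(BJ)/def2-SVP in the gas phase. Then comes a barrier of 31.8 kcal/mol in electronic energy above the reactant at its lowest located minimum at ωB97X-D/def2-SVP//B3LYP-D3(BJ)/def2-SVP in the gas phase. The row closes with a barrier of 28.8 kcal/mol in electronic energy above the reactant at its lowest located minimum at ωB97X-D/6-311+G(d,p)//B3LYP-D3(BJ)/def2-SVP in the gas phase.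

Between the two ends of the step, the calculation finds a -10.8 kcal/mol reaction energy in electronic energy between the reactant and the product, each at its lowest located minimum at B3LYP-D3(BJ)/def2-SVP in the gas phase. The same two structures carry a -11.6 kcal/mol reaction energy in electronic energy between the reactant and the product, each at its lowest located minimum at PBE0-D3(BJ)/def2-SVP//B3LYP-D3(BJ)/def2-SVP in the gas phase. Next stands a -13.8 kcal/mol reaction energy in electronic energy between the reactant and the product, each at its lowest located minimum at ωB97X-D/def2-SVP//B3LYP-D3(BJ)/def2-SVP in the gas phase. The row closes with a -15.1 kcal/mol reaction energy in electronic energy between the reactant and the product, each at its lowest located minimum at ωB97X-D/6-311+G(d,p)//B3LYP-D3(BJ)/def2-SVP in the gas phase.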